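`CCC[C@H:2]1[CH2:1][C:3](=O)[O:6]1`

The bonds that have to break are C1-C3 and C2-O6, and the reaction as drawn is `CCC[C@H:2]1[CH2:1][C:3](=O)[O:6]1>>CCC[CH:2]=[CH2:1].O=[C:3]=[O:6]`. The step drawn here, read from left to right, is a loss of carbon dioxide from a beta-lactone ([2+2] cycloreversion to an alkene).

The left side is a single molecule, a four-membered ring of three carbons and one oxygen with a propyl chain on it. C2 carries that chain and one hydrogen, and it is a stereocentre as drawn, bonded in the ring to O6 and C1. C1 is a ring methylene between C2 and C3. C3 is the carbonyl carbon, bonded in the ring to O6. The right side has two molecules. One is a five-carbon alkene, with C1 as its methylene end and C2 as the alkene carbon bearing the chain. The other is carbon dioxide, made of C3, O6 and the carbonyl oxygen. C1-C2 rises to a double bond, and O6-C3 rises to a double bond. Each of these pairs of atoms is already bonded in the ring.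

The energies are electronic, in the gas phase; only the level of the energy changes: the geometries are those of B3LYP-D3(BJ)/def2-SVP; reaction energies are differences between the separate, relaxed molecules of the two sides. The reaction energy of this step is -6.9 kcal/mol at B3LYP-D3(BJ)/def2-SVP, -6.2 kcal/mol at ωB97M-V/def2-TZVP: a shift of +0.7 kcal/mol. In this class, with 172 steps counted, the median shift is +1.2 kcal/mol and eight of ten fall between +0.3 kcal/mol and +1.7 kcal/mol; this step is among those counted and lies inside that span. For a further step in this class, the reaction energy at ωB97M-V/def2-TZVP is estimated as the one at B3LYP-D3(BJ)/def2-SVP plus 1.2 kcal/mol, usually to within 0.9 kcal/mol, that span's farthest reach from its median; it is the shift's spread that the margin measures: how near either level comes to the true value is another matter. Worked on this step, -6.9 kcal/mol plus 1.2 kcal/mol makes -5.7 kcal/mol; at ωB97M-V/def2-TZVP the calculation gives -6.2 kcal/mol; 0.5 kcal/mol apart, inside the margin.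

How often such an estimate holds was counted on some computed cases of the class; for further cases it may hold less often.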